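`C[C:1]#[CH:2].N#CC[S:5][OH:3]`

Where does H3 stand when this step reaches its transition state? Here is the step: `C[C:1]#[CH:2].N#CC[S:5][OH:3]>>C[C:1](=[CH2:2])[S@:5](CC#N)=[O:3]`. The step drawn here, read from left to right, is a syn addition of a sulfenic acid to an alkyne over five centres, giving the vinyl sulfoxide. Partner A is `[CH:2]#[C:1]C`, which bears C1 and C2, and partner B is `N#CC[S:5][OH:3]`, which bears O3, S5 and H3.

I read the drawing. C2-H3 forms. C1-S5 forms. O3-H3 breaks. C2-C1 drops to a double bond. O3-S5 rises to a double bond. C1 carries the methyl group, and C2 carries one hydrogen. S5 carries O3 and a methylene group bearing the cyano group. That is my list. Three questions are open. How far has each bond come at the saddle point? Which partner gives up charge? What does the climb cost?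

Geometry comes next. The saddle point shows C2-H3 at 1.37 Å and C1-S5 at 2.48 Å and O3-H3 at 1.22 Å at the transition state. I need a scale for progress. Bond orders are Wiberg bond orders in the IAO basis and charges are IAO charges, at B3LYP-D3(BJ)/def2-SVP. Now H3, caught between O3 and C2. O3-H3 stands at 45% of its change in bond order at the transition state, and C2-H3 stands at 44% of its change in bond order. For H3, then, at the transition state, O3-H3 and C2-H3 are about equally far along. The carbon-sulfur bond is next. C1-S5 stands at 38% of its change in bond order at the transition state. Where does the saddle point lie between the two ends? The transition state is central, and the path runs in one stage.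

Now charge. Across the partners, partner B has given up 0.04 e of charge at the transition state, and partner A has taken up 0.04 e of charge at the transition state. H3 itself carries 0.35 e on H3 at the reactant end of the path and 0.25 e on H3 at the transition state.

Now energy. I fix my reference. Unless the sentence names something else, read every energy as electronic energy at ωB97M-V/def2-TZVP on geometries from B3LYP-D3(BJ)/def2-SVP in the gas phase and every barrier as measured from the separated molecules. The calculation gives a 16.2 kcal/mol barrier in electronic energy above the separated molecules at ωB97M-V/def2-TZVP//B3LYP-D3(BJ)/def2-SVP in the gas phase. What does it take to bend each partner into shape? The electronic distortion energy of partner B at B3LYP-D3(BJ)/def2-SVP in the gas phase, 26.8 kcal/mol, is larger than that of partner A, 17.4 kcal/mol. Next comes an electronic interaction energy of -34.5 kcal/mol between the two distorted partners at the transition state at B3LYP-D3(BJ)/def2-SVP in the gas phase. Where does the step end? I land on a reaction energy that comes to -27.7 kcal/mol in electronic energy between the separate, relaxed molecules of the two sides at ωB97M-V/def2-TZVP//B3LYP-D3(BJ)/def2-SVP in the gas phase.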